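Start with the bonds that have to be made and broken, and read them off the labels in this reaction: `CS[C:5](=[S:8])[O:6][CH2:3][CH:4](C)C>>CS[C:5]([SH:8])=[O:6].C[C:4](C)=[CH2:3]`. The step drawn here, read from left to right, is a Chugaev elimination. So what has to happen? H4-S8 forms, H4-C4 breaks and C3-O6 breaks. You count one new bond and two bonds lost. Three further bonds change as well: C4-C3 rises to a double bond, O6-C5 rises to a double bond, and C5-S8 drops to a single bond.

Now put molecules around those labels. The reactant, `CS[C:5](=[S:8])[O:6][CH2:3][CH:4](C)C`, is a xanthate ester. What sits on C5? You find three neighbours: S8, joined by a double bond and bonded to nothing else; O6, joined by a single bond; and the sulfur of a methylthio group. That methylthio group stays on C5 through the whole step, so you can leave it untouched as you redraw the molecule.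

Follow the chain outward from O6. O6 carries C3, a methylene carbon with two hydrogens, and its only other neighbour is C4. And what does C4 bear? It carries two methyl groups and a single hydrogen, H4. The reacting hydrogen therefore stands on a tertiary carbon, and the carbon that holds O6 is a primary one.

Where do the atoms end up? Two molecules leave the step. The first is `CS[C:5](=[O:6])[SH:8]`: C5 still bears the methylthio group, O6 is now its carbonyl oxygen, and S8 holds the former H4 as a thiol sulfur. The second is isobutene, `[CH2:3]=[C:4](C)C`, in which C4 keeps its two methyl groups and C3 is the methylene end of the alkene.

Trace the reacting atoms in order and you walk round H4, S8, C5, O6, C3 and C4, back to H4. At the saddle point these atoms form a ring of six atoms.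

How far a bond has come means the share that it has made of its change in Wiberg bond order between the path's two ends; energies are electronic, at B3LYP-D3(BJ)/def2-SVP, in the gas phase, counted from the minimum at the reactant end of the path. The step has a barrier of 39.4 kcal/mol and a reaction energy of +5.2 kcal/mol. The saddle point in numbers: H4-S8 1.83 Å (bond order 0.30), H4-C4 1.23 Å (bond order 0.58) and C3-O6 2.04 Å (bond order 0.35). 44%: so far, on the mean, the three forming and breaking bonds have come at the saddle point; over 42 steps of the class, computed alike, the median is 45%, and the middle eight tenths run from 40% to 50%: this step lies inside that span. These steps split at their median reaction energy, +2.6 kcal/mol: the half with the lower reaction energies has its saddle points at a median of 41%, the other half at 48%: in this class the bonds have come less far at the saddle points of the steps with the lower reaction energies; this step is of the half with the higher reaction energies. Three classes, computed alike and ordered by their median reaction energies, each with that median and, behind it, the median of how far the bonds have come at its saddle points: a 1,3-dipolar cycloaddition of a nitrile sulfide to an alkyne, 205 steps: -75.4 kcal/mol, 18%; a cycloreversion of a primary ozonide to a carbonyl oxide and a carbonyl compound, 32 steps: -10.1 kcal/mol, 54%; this step's class, 42 steps: +2.6 kcal/mol, 45%. On a next step of this step's class allow for 5 points to either side of the class's median: eight of ten or more of its steps lie within that; less far the lower that next step's reaction energy.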